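Which bonds have to be made and broken, and between which labelled atoms, in the step `O=[C:4]=[CH:8]/[CH:5]=[C:9](/c1ccco1)[CH:7]=[CH2:1]>>O=[C:4]1[CH2:1][CH:7]=[C:9](c2ccco2)[CH:5]=[CH:8]1`? The step drawn here, read from left to right, is a six-electron ring closure of a dienylketene to a cyclohexa-2,4-dienone. The bond to be made is C4-C1. It joins the two ends of the open chain of the reactant: C4, the ketene carbon, carries the oxygen and is double-bonded to C8, and C1, the methylene end, carries two hydrogens and is double-bonded to C7. Between these ends, C8, C5 and C7 each carry one hydrogen, and C9 carries the furyl group. The drawing marks no bond as breaking outright. C4-C8 drops to a single bond, C5-C9 drops to a single bond, and C7-C1 drops to a single bond. C8-C5 rises to a double bond, and C9-C7 rises to a double bond. The product is a six-membered ring of C4, C1, C7, C9, C5 and C8, with the carbonyl oxygen on C4 and the methylene C1 between C4 and C7. Every barrier here is an electronic energy at B3LYP-D3(BJ)/def2-SVP; nothing was optimised in a solvent model: the gas-phase geometries are kept, and the energy in such a model is computed on them as they are; each barrier stands above the minimum at the reactant end of the path. For this step a barrier of 7.0 kcal/mol in the gas phase stands beside one of 6.9 kcal/mol in a conductor-like polarizable continuum model of toluene; that makes a shift of -0.1 kcal/mol. Across the 67 steps counted in this class, the shifts centre on a median of -0.2 kcal/mol, with eight of ten inside -0.3 kcal/mol to -0.1 kcal/mol; this step, itself counted, lies at the upper edge of that span. If a further step of this class is in question, the class's rule gives that step's barrier in the conductor-like model of toluene as the one in the gas phase less 0.2 kcal/mol, in most cases within 0.1 kcal/mol, the farthest that the span runs from its median; the margin is on the shift alone, not on how true the continuum model is. This step's barrier by the rule is 7.0 kcal/mol less 0.2 kcal/mol, which is 6.8 kcal/mol; in the conductor-like model of toluene the calculation finds 6.9 kcal/mol, and that leaves 0.1 kcal/mol, inside the margin; the barrier in the gas phase, left as it is, lies just as far from the value computed in the conductor-like model of toluene, 0.1 kcal/mol.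

How often such an estimate holds was counted on some computed cases of the class; for further cases it may hold less often.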